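In `C[C@:4]12C[C@H](C3CC3)[C@H:3]([CH:5]=[N:6]1)[N:7]=[N:1]2>>C[C:4]1=[N:6][CH:5]=[CH:3][C@@H](C2CC2)C1.[N:7]#[N:1]`, C4-N1 and N7-C3 are the two bonds that have to break. As drawn, from left to right, this step is a retro-Diels-Alder loss of dinitrogen from the bridged adduct of an azine and an alkene or allene. The reactant is one bicyclic molecule with C4 and C3 at its bridgeheads. Three bridges of two atoms each span them: N1 and N7, joined by a drawn double bond; N6 and C5, also joined by a drawn double bond; and a saturated pair of carbon atoms, a methylene group on the C4 side and a methine carbon bearing a cyclopropyl group on the C3 side. C4 also carries a methyl group, and C3 a hydrogen atom. The product side holds two molecules. One is dinitrogen, which consists of N7 and N1. The other is a six-membered ring with one nitrogen atom. C4-N1 and N7-C3 are gone on this side, and N1-N7 rises to a triple bond. C4-N6 rises to a double bond, C3-C5 rises to a double bond, and C5-N6 drops to a single bond. C4 and C3, drawn as stereocentres in the reactant, each stand in a double bond in the product ring, where the carbon with the cyclopropyl group is the one stereocentre drawn. Both sides are drawn with neutral atoms throughout. Both reaction energies are taken between the separate, relaxed molecules of the two sides, the reactant side's energy being taken off the product side's; the level is B3LYP-D3(BJ)/def2-SVP in the gas phase, for geometries and harmonic frequencies too; the class is one in which one molecule becomes two. For this step the calculation gives a reaction energy of -31.5 kcal/mol in electronic energy and of -35.3 kcal/mol with zero-point energy: its correction is -3.8 kcal/mol. Every vibration keeps some energy even at absolute zero, its zero-point energy; two molecules made from one have fewer vibrations together than the one had. Whatever the class, over 8,144 computed steps in which one molecule becomes two, the largest with 24 non-hydrogen atoms, the median correction is -3.8 kcal/mol, four in five from -5.0 kcal/mol to -2.4 kcal/mol; for a step whose class is not counted, that gives: electronic reaction energy less 3.8 kcal/mol, margin 1.4 kcal/mol. -4.1 kcal/mol is the median correction of 538 counted steps of this one class; four in five of them lie from -4.4 kcal/mol to -3.8 kcal/mol; this step lies at the upper end of that range. On a further step of the class the estimate of the reaction energy with zero-point energy is its electronic reaction energy less 4.1 kcal/mol, give or take 0.3 kcal/mol, that range's farthest reach from its median; it is the correction's spread that the margin measures: how accurate the reaction energy is at this level is another matter. On this step the rule by the count of molecules gives -35.3 kcal/mol, which is the computed value to the tenth. The class's rule on this step: -31.5 kcal/mol less 4.1 kcal/mol gives -35.6 kcal/mol, 0.3 kcal/mol from the computed -35.3 kcal/mol, inside the class's margin of 0.3 kcal/mol; of the two the rule by the count of molecules lands nearer.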